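`C[SiH:4](C)[CH2:1]/[CH:5]=[CH:6]/c1cccnc1>>C[SiH:4](C)[C@H:6](c1cccnc1)[CH:5]=[CH2:1]`

`CC(C)C/[CH:6]=[CH:5]/[CH2:1][SiH:4](C)C>>CC(C)C[C@H:6]([CH:5]=[CH2:1])[SiH:4](C)C`

As drawn, from left to right, either reaction is a 1,3-silyl shift of an allylsilane.

Both the 3-pyridyl member and the isobutyl member share the same reacting core: three carbons in a row, C1, C5 and C6, with Si4 on the end carbon C1. Si4 also carries two methyl groups and one hydrogen, and these three stay put in both reactions. C1 is a methylene carbon; C5 and C6 are joined by a double bond. The bond changes are identical for both. The Si4-C6 bond forms and the Si4-C1 bond breaks. In the same step, C1-C5 rises to a double bond and C5-C6 drops to a single bond. Now the one thing that differs, which sits directly on C6, the carbon that takes up the new bond to Si4. The 3-pyridyl member has a 3-pyridyl group there: a six-membered ring with one nitrogen atom, linked to C6 through a ring carbon. The isobutyl member has an isobutyl group there: a branched chain of four carbons, linked to C6 through its methylene carbon. In each product, C6 carries Si4, one hydrogen, the varied group and a vinyl group made of C5 and C1, and C1 is a terminal methylene end. C6 is a stereocentre in both products.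

Which barrier is the lower is said only for gaps over 1.0 kcal/mol; both levels use one set of geometries, optimised at B3LYP-D3(BJ)/def2-SVP; both members' barriers are counted from the reactant at its lowest located minimum; the kind of energy and the medium stay the same throughout: electronic energy, in the gas phase.

At M06-2X/def2-TZVP, the 3-pyridyl member has a barrier of 46.3 kcal/mol and the isobutyl member one of 47.7 kcal/mol: the two lie 1.4 kcal/mol apart, and the 3-pyridyl member has the lower barrier.

At ωB97M-V/def2-TZVP the barrier is 48.0 kcal/mol for the 3-pyridyl member and 48.9 kcal/mol for the isobutyl member, a gap of 0.9 kcal/mol: too close to call.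

Between M06-2X/def2-TZVP and ωB97M-V/def2-TZVP the two barriers move by +1.7 kcal/mol (the 3-pyridyl member) and +1.2 kcal/mol (the isobutyl member); the gap, the isobutyl member's barrier less the 3-pyridyl member's, goes from +1.4 kcal/mol to +0.9 kcal/mol: a move of 0.5 kcal/mol.

With 245 pairs of 186 reactions of this class counted, a barrier's move has a median size of 1.4 kcal/mol, a gap's move one of 0.2 kcal/mol, and eight of ten gaps move by no more than 0.6 kcal/mol; 153 of the pairs have a gap that is called at M06-2X/def2-TZVP: at ωB97M-V/def2-TZVP the order is kept in 140 of these, turned round in none and too close to call in 13; this pair is among those counted.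

For a further pair of this class, carry the gap over from M06-2X/def2-TZVP to ωB97M-V/def2-TZVP unchanged and allow 0.6 kcal/mol, which covers eight cases of ten; a single barrier is another matter: its median move, 1.4 kcal/mol, is at least twice the gap's, 0.2 kcal/mol; these numbers leave aside how near either level comes to the truth.

Here the gap moves by 0.5 kcal/mol, which is within the allowance of 0.6 kcal/mol; the order of the two is called at M06-2X/def2-TZVP and too close to call at ωB97M-V/def2-TZVP.

How often such an estimate holds was counted on some computed cases of the class; for further cases it may hold less often.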